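`CCO[C@H:9](C)[CH2:8][O:5][CH:4]=[O:2]>>CCO[C:9](C)=[CH2:8].[O:5]=[CH:4][OH:2]`

`COC[C@@H:9](C)[CH2:8][O:5][CH:4]=[O:2]>>COC[C:9](C)=[CH2:8].[O:5]=[CH:4][OH:2]`

As drawn, from left to right, either reaction is an ester pyrolysis (syn elimination of an acid from a carboxylic or carbonic ester).

One swap separates the two: C9 carries an ethoxy group, bonded through its oxygen, in the ethoxy member and a methoxymethyl group, bonded through its methylene carbon, in the methoxymethyl member. Everything else is shared. Each reactant is a formate ester: O5 links C8 to the formyl carbon C4, which has its double bond to O2, and C8 is a methylene joined to C9, which also holds a methyl group and H9. Both members make the same bond changes: H9-O2 forms, H9-C9 breaks and C8-O5 breaks, while C9-C8 rises to a double bond, O5-C4 rises to a double bond and C4-O2 drops to a single bond. The changed group stands directly on C9, an atom that loses its bond to H9. Products: formic acid in both cases, with the former H9 on O2, and an alkene with C8 as its terminal methylene and the changed group still on C9.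

All barriers here are electronic energies from one level, B3LYP-D3(BJ)/def2-SVP; at 1.0 kcal/mol or less a gap counts as too close to call; both members' barriers are counted from the reactant at its lowest located minimum; one set of geometries, from the gas phase, serves both media.

The ethoxy member's barrier stands at 54.3 kcal/mol and the methoxymethyl member's at 50.4 kcal/mol in the gas phase: the methoxymethyl member has the lower barrier, by 3.9 kcal/mol.

In a conductor-like polarizable continuum model of acetonitrile the calculation gives 52.5 kcal/mol for the ethoxy member and 48.9 kcal/mol for the methoxymethyl member; the gap is 3.6 kcal/mol, and the lower barrier is the methoxymethyl member's.

The barriers move by -1.8 kcal/mol for the ethoxy member and by -1.5 kcal/mol for the methoxymethyl member between the gas phase and the conductor-like model of acetonitrile; the methoxymethyl member's barrier less the ethoxy member's makes a gap of -3.9 kcal/mol before the change and of -3.6 kcal/mol after, a move of 0.3 kcal/mol.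

Among 195 counted pairs that 216 reactions of the class form, a barrier's move has a median size of 0.6 kcal/mol, a gap's move one of 0.6 kcal/mol, and eight of ten gaps move by no more than 1.4 kcal/mol; among the 136 pairs with a called gap in the gas phase the order is the same in the conductor-like model of acetonitrile for 129, the other way round for none and too close to call for 7; the count takes in this pair too.

If a further pair of this class is in question, the gap in the conductor-like model of acetonitrile is usually found within 1.4 kcal/mol of the gap in the gas phase; a single barrier moves no further here than a gap: 0.6 kcal/mol in the median against 0.6 kcal/mol; these numbers are on the change of medium alone, not on how true the continuum model is.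

With 0.3 kcal/mol, the move of this pair's gap lies within the allowance of 1.4 kcal/mol; the methoxymethyl member has the lower barrier in the gas phase and in the conductor-like model of acetonitrile alike: the order holds.

How often such an estimate holds was counted on some computed cases of the class; for further cases it may hold less often.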